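Look at the groups on the ring, as the step is drawn: `COC(=O)[C:7]1=[C:8](C(=O)C(F)(F)F)[N:3](C)[C:1](=[O:9])[C:5]1=[O:6]>>COC(=O)[C:7](/[C:8](C(=O)C(F)(F)F)=[N:3]/C)=[C:5]=[O:6].[C-:1]#[O+:9]`. The step drawn here, read from left to right, is a loss of carbon monoxide from a pyrrole-2,3-dione to an imidoylketene.

What do you see in the reactant? You see a five-membered ring of N3, C1, C5, C7 and C8. N3 carries a methyl group and is bonded to both C1 and C8. C1 bears O9 as a carbonyl oxygen, and its neighbour C5 bears O6 as a carbonyl oxygen too, giving you two carbonyl carbons side by side in the ring. C7 and C8 share the ring's double bond. C7 carries the ester group, and C8 carries the trifluoroacetyl group, a carbonyl with a trifluoromethyl group on it. Both of these side groups appear unchanged on the right of the arrow.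

Which bonds change? Two bonds break, N3-C1 and C1-C5, and these are the two bonds that tie C1 into the ring. Which atoms leave? Only C1 and O9 leave, as carbon monoxide: C1-O9 rises to a triple bond, drawn with a formal negative charge on C1 and a formal positive charge on O9.

What happens to the four ring atoms that remain? N3-C8 rises to a double bond, and C8 now bears the imine nitrogen N3, with its methyl group, beside the trifluoroacetyl group. C5-C7 rises to a double bond and C7-C8 drops to a single bond: C7 now bears the ester group and C8, and the new ketene unit runs from C7 through C5 to O6. The ring is open, and the organic product is the chain `C/N=C(\C(=O)C(F)(F)F)C(=C=O)C(=O)OC`.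

Gas phase, electronic energies, barriers from the reactant at its lowest located minimum; the geometries come from B3LYP-D3(BJ)/def2-SVP. This step's barrier reads 36.8 kcal/mol at M06-2X/def2-TZVP and 37.2 kcal/mol at ωB97M-V/def2-TZVP, a move by +0.4 kcal/mol. That move has a median of +0.1 kcal/mol in its class (176 steps computed alike) and runs from -0.3 kcal/mol to +0.5 kcal/mol in eight of ten: this step lies inside that span. Between M06-2X/def2-TZVP and ωB97M-V/def2-TZVP the class's median move is small, +0.1 kcal/mol: on a next step of this class computed alike it is the allowance that counts: 0.4 kcal/mol around the barrier at M06-2X/def2-TZVP with the median added, as in eight of ten or more of these steps. On this step itself 36.8 kcal/mol with the median added gives 36.9 kcal/mol, 0.3 kcal/mol from the 37.2 kcal/mol at ωB97M-V/def2-TZVP: within that allowance; taken as it is, the barrier at M06-2X/def2-TZVP misses that at ωB97M-V/def2-TZVP by 0.4 kcal/mol; this step is itself among the 176 steps counted.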